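What do the drawn structures alone say? The reactant `C1OCC12[NH:2][CH2:9]2` has a three-membered ring made of the nitrogen N2, the methylene carbon C9 and a spiro carbon. That spiro carbon is shared with a four-membered ring holding one oxygen. N2 carries one hydrogen and is bonded directly to C9. C9 carries H9. In the product `C1OCC12[NH2+:2][CH-:9]2` the same skeleton stands, but N2 now bears two hydrogens and a formal positive charge, while C9 bears a formal negative charge.

Which bonds have to change to get from one drawing to the other? Two, and only two. C9-H9 breaks. N2-H9 forms. H9 moves between neighbouring atoms, so the reacting atoms N2, C9 and H9 close a ring of three atoms at the transition state.

That leaves the things a drawing cannot tell. How high is the climb? Where on the path does the top lie? Do the two bonds change in a single sweep, or does the path pause between them?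

Energies need a convention, which is this: barriers are counted from the minimum at the reactant end of the path; unless something else is named they are given in electronic energy, in the gas phase, at B3LYP-D3(BJ)/def2-SVP. Bond orders need a definition too: the bond orders are of Wiberg's kind, in the IAO basis.

Now along the path, starting on the reactant side. The thing to look at is where H9 stands between its two partners, and what that position costs. The calculation gives a point on the way up: 30% into the stretch of the path in which the bonds change, the electronic energy at B3LYP-D3(BJ)/def2-SVP in the gas phase stands at 61.1 kcal/mol above the minimum at the reactant end of the path; N2-H9 is 1.38 Å long (bond order 0.24), C9-H9 is 1.21 Å long (0.68).

Where is the top? According to the calculation, the transition state comes at 51% of the stretch of the path in which the bonds change. How does that position rate in terms of the bonds? Here judged by how far the bond changes have come, the transition state is central. For the height of the climb the calculation gives a barrier of 67.0 kcal/mol in electronic energy above the minimum at the reactant end of the path at B3LYP-D3(BJ)/def2-SVP in the gas phase. A sceptic asks next whether that figure hangs on the functional and the basis. On the same geometry, the second treatment gives a barrier of 65.9 kcal/mol in electronic energy above the minimum at the reactant end of the path at ωB97M-V/def2-TZVP//B3LYP-D3(BJ)/def2-SVP in the gas phase.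

Is there a pause between the two bond changes? The calculation finds that along the path the bonds change in one stage. For each bond a midpoint can be named: C9-H9 is half changed at 44% of the stretch of the path in which the bonds change, and N2-H9 is half changed at 47% of that stretch.

One question remains, and it concerns the product side. With charges drawn on adjacent atoms, what energy does the molecule keep once H9 stands at N2, and what is left between H9 and C9? Close to the end of the bond-changing stretch the calculation gives the answer: 94% into the stretch of the path in which the bonds change, the electronic energy at B3LYP-D3(BJ)/def2-SVP in the gas phase stands at 61.6 kcal/mol above the minimum at the reactant end of the path; N2-H9 is 1.04 Å long (bond order 0.82), C9-H9 is 1.84 Å long (0.06).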